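Start with what hangs on the reacting atoms of `C/[N:7]=[C:1](\c1ccc(-c2cccc(Cl)c2)cc1)[N:9]=[N+:5]=[N-:8]`. C1 is the hub: it carries an aryl group, the azide group through N9, and a double bond to N7. N7 bears a methyl group and no other substituent. The azide group is a chain of three nitrogens, N9, N5 and N8, with N9 on the carbon, a formal plus charge on N5 and a formal minus charge on N8. N8 is the open end of that chain and carries nothing. The aryl group on C1 is a biphenyl unit: one benzene ring is bonded to C1, and its para position holds a second benzene ring, which has a chlorine meta to the link between the two rings.

One molecule goes to one molecule of the same formula, with no atom lost or gained. The two ends of the chain of atoms meet, and the N7-N8 bond forms. In the same step C1-N9 rises to a double bond, and N7-C1 and N9-N5 each drop to a single bond. The formal plus and minus charges of the azide group are gone in the drawn product.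

The product `C[n:7]1[n:8][n:5][n:9][c:1]1-c1ccc(-c2cccc(Cl)c2)cc1` is a tetrazole, a five-membered ring of four nitrogens and one carbon. The methyl group stays on N7, now a ring nitrogen. The biphenyl unit, chlorine included, stays on C1, now the ring carbon. In the ring, N7 is bonded to both C1 and N8, and C1 is bonded to both N7 and N9, so the methyl group and the biphenyl unit stand on neighbouring ring atoms.

This reaction's class has a card, which rests on 32 reactions of our own computing; each is, as drawn, an azide-tetrazole ring closure, and has a path that joins its two ends; all of them start from an N-methylbenzimidoyl azide with a group in the para position. Energies are electronic energies at ωB97M-V/def2-TZVP//B3LYP-D3(BJ)/def2-SVP in the gas phase; a barrier counts from the minimum at the reactant end of the path. The card's barriers have a median of 13.8 kcal/mol; eight of ten lie between 13.7 kcal/mol and 13.9 kcal/mol. As an estimate for a member left out, the median of the others has a mean absolute error of 0.1 kcal/mol; for 100% of the members it lies within two kcal/mol. This reaction's own estimate, made without it, is 13.8 kcal/mol. The calculation gives a barrier of 13.8 kcal/mol. Among the card's barriers this one lies at the lower edge of the span that holds eight of ten. The estimate came out exactly right, to the tenth; the card's mean error is 0.1 kcal/mol. At the saddle point, for N7-N8 the card's middle eight tenths run from 2.19 Å to 2.20 Å, the card's estimate is 2.20 Å, the calculated length 2.20 Å. As judged by how far its bonds have changed, the saddle point is early.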